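`C=C[N:9]=[N+:1]=[N-:7].FC(F)(F)C[C:2]#[CH:8]>>C=C[n:9]1[n:1][n:7][cH:8][c:2]1CC(F)(F)F`

`C=CC[N:9]=[N+:1]=[N-:7].FC(F)(F)C[C:2]#[CH:8]>>C=CC[n:9]1[n:1][n:7][cH:8][c:2]1CC(F)(F)F`

Taken from left to right as drawn, the one reaction is a 1,3-dipolar cycloaddition of an azide to an alkyne and so is the other.

Single change between the two: the group on N9. The vinyl member has a vinyl group there, the allyl member an allyl group. Left-hand side, in both members: two molecules. One is the organic azide, a chain N9, N1, N7 with a formal positive charge on N1 and a formal negative charge on N7. The other is a terminal alkyne, C2 triple-bonded to C8, with hydrogen on C8 and, on C2, a methylene carbon carrying the trifluoromethyl group. Right-hand side: one molecule, with a five-membered ring of N9, N1, N7, C8 and C2 and no formal charges. New on the right are two bonds, N9-C2 and N7-C8. The triple bond between C2 and C8 is no longer there as a triple bond; those two atoms stay bonded, now inside the ring. The varied group stands on N9 on both sides, and N9 is one of the atoms that gets a new bond. In the vinyl member, a carbon of the group's double bond is attached directly to N9. In the allyl member, a methylene carbon is attached to N9, and the group's double bond sits one atom away from N9.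

Reactants and products keep their gas-phase structures, and the solvent model is applied to these in a single-point calculation; for both members the reaction energy is taken between the separate, relaxed molecules of the two sides, right-hand side less left-hand side; lower means more negative or less positive, and a lower member is named only where the two differ by more than 1.0 kcal/mol; neither the kind of energy nor the level changes: each number is an electronic reaction energy at B3LYP-D3(BJ)/def2-SVP.

In the gas phase the vinyl member shows a reaction energy of -72.3 kcal/mol, the allyl member one of -77.6 kcal/mol; the difference comes to 5.3 kcal/mol, and the lower value belongs to the allyl member.

The vinyl member's reaction energy in a conductor-like polarizable continuum model of toluene amounts to -73.2 kcal/mol, the allyl member's to -78.2 kcal/mol; the two differ by 5.0 kcal/mol, with the allyl member the lower.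

Run the allyl member's reaction forwards and the vinyl member's backwards, on paper: the energy of that exchange is the allyl member's reaction energy less the vinyl member's.

Putting the conductor-like model of toluene in place of the gas phase shifts the vinyl member's reaction energy by -0.9 kcal/mol and the allyl member's by -0.6 kcal/mol; the difference between the two changes by 0.3 kcal/mol, from -5.3 kcal/mol to -5.0 kcal/mol.

Within the class (420 counted pairs from 327 reactions), by size, reaction energies shift by 0.6 kcal/mol in the median and differences change by 0.2 kcal/mol; eight in ten differences change by no more than 0.6 kcal/mol; a lower member is named in the gas phase in 264 pairs; in the conductor-like model of toluene that member stays lower in 237, gives way in none, and the call is too close in 27; this pair is part of that count.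

For one more pair from the class, the difference in the gas phase serves as the estimate in the conductor-like model of toluene, to within 0.6 kcal/mol eight times out of ten; in 237 of the 264 ranked pairs the lower member stays the same; single reaction energies are shifted at least twice as much, 0.6 kcal/mol against 0.2 kcal/mol in the median; whether the continuum model is right in itself, these counts do not say.

Held against that rule, this pair's difference changes by 0.3 kcal/mol, within the rule's 0.6 kcal/mol; in the gas phase as in the conductor-like model of toluene, the lower reaction energy belongs to the allyl member.

How often such an estimate holds was counted on some computed cases of the class; for further cases it may hold less often.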